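`c1ccc([C@@H:7]2[CH:4]=[C:5](c3ccco3)[CH2:6][N:3]=[N:9]2)cc1`

C6-N3 and C7-N9 are the bonds to look at in `c1ccc([C@@H:7]2[CH:4]=[C:5](c3ccco3)[CH2:6][N:3]=[N:9]2)cc1>>c1ccc(/[CH:7]=[CH:4]/[C:5](c2ccco2)=[CH2:6])cc1.[N:3]#[N:9]`. As drawn, from left to right, this step is a retro-Diels-Alder loss of dinitrogen from a 3,6-dihydropyridazine to a diene. The reactant `[CH:4]1=[C:5](c2ccco2)[CH2:6][N:3]=[N:9][C@@H:7]1c1ccccc1` is a six-membered ring of four carbons and two nitrogens, closed through C7, C4, C5, C6, N3 and N9 in that sequence. N3 and N9 are joined by a double bond, and each nitrogen has one carbon neighbour: N3 holds the methylene carbon C6, and N9 holds C7. C7 is a saturated ring carbon with one hydrogen and a phenyl group, and the drawing fixes its configuration. C4 carries one hydrogen and is double-bonded to C5. C5 bears a furan ring, attached through the furan carbon next to oxygen. C6 carries two hydrogens and no other substituent. Two bonds break, C6-N3 and C7-N9, and the two nitrogens leave as one molecule. N9-N3, a double bond in the ring, becomes the triple bond of `N#N`. C6-C5 rises to a double bond, C4-C7 rises to a double bond, and C5-C4 drops to a single bond. Each of these carbon-carbon pairs is already bonded in the ring, and no new pair of atoms is joined. The organic product `[CH2:6]=[C:5](/[CH:4]=[CH:7]/c1ccccc1)c1ccco1` is an open chain, and the stereocentre at C7 is gone. The phenyl group stays on C7 and the furan ring on C5. The C4-C7 double bond is drawn trans, and C6 is a terminal methylene. Gas phase, electronic energies, barriers from the reactant at its lowest located minimum; the geometries come from B3LYP-D3(BJ)/def2-SVP. 0.0 kcal/mol: by so much this step's barrier moves from B3LYP/def2-SVP, 6.4 kcal/mol, to B3LYP-D3(BJ)/def2-SVP, 6.4 kcal/mol. Among the 326 steps of its class computed alike the median move is -0.2 kcal/mol; between -0.8 kcal/mol and +0.4 kcal/mol lie eight of ten: this step lies inside that span. A small median move, -0.2 kcal/mol: on a next step of this class computed alike allow for 0.6 kcal/mol around the barrier at B3LYP/def2-SVP with the median added: so near the sum came to the barrier at B3LYP-D3(BJ)/def2-SVP in eight of ten or more of these steps. Held against this step: the sum, 6.2 kcal/mol, lies 0.2 kcal/mol from the barrier at B3LYP-D3(BJ)/def2-SVP, 6.4 kcal/mol: inside the allowance.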